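`COc1ccc([C:3]#[N+:4][CH2-:8])cc1.FC[C:7]#[CH:2]>>COc1ccc([C:3]2=[N:4][CH2:8][C:7](CF)=[CH:2]2)cc1`

`[CH:3]#[N+:4][CH2-:8].FC[C:7]#[CH:2]>>FC[C:7]1=[CH:2][CH:3]=[N:4][CH2:8]1`

Read from left to right, both reactions drawn here are of one class: each is a 1,3-dipolar cycloaddition of a nitrile ylide to an alkyne.

The two structures differ at one position: C3 of the nitrile ylide bears a 4-methoxyphenyl group in the 4-methoxyphenyl member and a hydrogen atom in the hydrogen member. This position lies directly on an atom that gains a bond. The aryl group is joined to C3 through one carbon of its benzene ring, and its methoxy group stands para to that ring carbon. Each nitrile ylide holds a reacting chain of three atoms, C3, N4 and C8: a carbon-nitrogen triple bond whose nitrogen, N4, has a formal positive charge, and a methylene end, C8, attached to N4 and bearing a formal negative charge. The partner is the same in both members, a terminal alkyne whose C2 bears a hydrogen atom and whose C7 bears a fluoromethyl group. Two bonds form in each reaction: C3-C2 links the end of the chain that holds the varied group to the terminal alkyne carbon, and C8-C7 links the methylene end to the alkyne carbon that holds the fluoromethyl group. No bond is drawn as breaking. C2-C7, a triple bond in the alkyne, is a double bond in the product. Each product is a five-membered ring of C3, N4, C8, C7 and C2, with a carbon-nitrogen double bond between C3 and N4, a methylene group at C8 and the fluoromethyl group on C7; C3 keeps its 4-methoxyphenyl group or its hydrogen atom.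

Which barrier is the lower is said only for gaps over 1.0 kcal/mol; every barrier below is computed at B3LYP-D3(BJ)/def2-SVP in the gas phase; no structure is optimised anew for the other kind of energy: geometries and harmonic frequencies are those of B3LYP-D3(BJ)/def2-SVP; for either member a barrier is the height above the separated molecules; a free energy here means 298.15 K and an ideal gas at 1 atm for every molecule; at the saddle point the two molecules move as one: of two molecules' translation and rotation only one molecule's is left, and the free energy counts that loss where the electronic energy does not.

In electronic energy one finds a barrier of 2.4 kcal/mol for the 4-methoxyphenyl member and of 4.1 kcal/mol for the hydrogen member; between the two lies a gap of 1.7 kcal/mol, the 4-methoxyphenyl member being the lower.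

In free energy the barrier is 14.4 kcal/mol for the 4-methoxyphenyl member and 16.3 kcal/mol for the hydrogen member, a gap of 1.9 kcal/mol with the 4-methoxyphenyl member as the lower.

The barriers move by +12.0 kcal/mol for the 4-methoxyphenyl member and by +12.2 kcal/mol for the hydrogen member between electronic energy and free energy: the gap (the hydrogen member's barrier less the 4-methoxyphenyl member's) goes from +1.7 kcal/mol to +1.9 kcal/mol and so moves by 0.2 kcal/mol.

Taking the counted pairs of the class together, 164 pairs of 191 reactions, by size, the median move is 12.4 kcal/mol for a barrier and 0.5 kcal/mol for a gap, and eight gaps of ten move by 1.1 kcal/mol or less; counted over the 113 pairs whose gap is called in electronic energy: the same order in free energy in 100, the other order in 1, too close to call in 12; this pair is among those counted.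

If a further pair of this class is in question, take the gap in electronic energy as the estimate of the gap in free energy, usually to within 1.1 kcal/mol; the barriers themselves move at least twice as far: 12.4 kcal/mol in the median against 0.5 kcal/mol; how true the harmonic treatment is lies outside these numbers.

For this pair the gap's move is 0.2 kcal/mol: within the 1.1 kcal/mol that covers eight cases of ten; the pair's order holds: the 4-methoxyphenyl member has the lower barrier in electronic energy and in free energy.

How often such an estimate holds was counted on some computed cases of the class; for further cases it may hold less often.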